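`C/[CH:8]=[CH:3]/[CH-:6][N+:1](C1CCCC1)=[CH2:2]>>C[C@H:8]1[CH2:2][N:1](C2CCCC2)[CH:6]=[CH:3]1`

`C/[CH:8]=[CH:3]/[CH-:6][N+:1](c1ccc(C#N)cc1)=[CH2:2]>>C[C@H:8]1[CH2:2][N:1](c2ccc(C#N)cc2)[CH:6]=[CH:3]1`

Taken from left to right as drawn, each of the two reactions is a 1,5-electrocyclisation of a C-vinyl azomethine ylide.

Both reactions share one open chain of five atoms on the left-hand side, running C8, C3, C6, N1, C2. C8 carries a methyl group and is double-bonded to C3. C3 is singly bonded to C6, which bears a formal minus charge. N1 bears a formal plus charge and is double-bonded to the methylene end, C2. The right-hand side of each reaction is a neutral five-membered ring made of one nitrogen and four carbons. The new bond on that side is C2-C8, absent from the left-hand side. No bond is gone altogether. C3-C8 drops to a single bond, N1-C2 drops to a single bond, and C6-C3 rises to a double bond. The formal charges on C6 and N1 are gone. The one group that is changed stands on N1 on both sides of each reaction, so it sits directly on an atom whose bonds change. In the cyclopentyl member it is a cyclopentyl ring. In the 4-cyanophenyl member it is a phenyl ring with a cyano group opposite the ring carbon bonded to N1. That cyano group is bonded to no atom whose bonds change.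

The same structures, optimised at B3LYP-D3(BJ)/def2-SVP, are used for both kinds of energy, and the harmonic frequencies come from that level; what is compared throughout is the reaction energy at B3LYP-D3(BJ)/def2-SVP in the gas phase; lower means further towards the negative; at 1.0 kcal/mol or less apart, two reaction energies are too close to call; right-hand side less left-hand side, taken between the reactant and the product, each at its lowest located minimum: that is either member's reaction energy; in the zero-point-corrected energy each molecule's electronic energy is raised by the zero-point energy of its harmonic vibrations. The cyclopentyl member's reaction energy in electronic energy amounts to -35.4 kcal/mol, the 4-cyanophenyl member's to -45.1 kcal/mol, so that the 4-cyanophenyl member lies 9.7 kcal/mol lower. In the zero-point-corrected energy, -33.1 kcal/mol is computed as the reaction energy of the cyclopentyl member, -42.2 kcal/mol as that of the 4-cyanophenyl member; the difference comes to 9.1 kcal/mol, and the lower value belongs to the 4-cyanophenyl member. On paper, the 4-cyanophenyl member's reaction forwards and the cyclopentyl member's backwards add up to an exchange, whose energy is the 4-cyanophenyl member's reaction energy less the cyclopentyl member's. On going from electronic energy to the zero-point-corrected energy the reaction energy of the cyclopentyl member shifts by +2.3 kcal/mol, the one of the 4-cyanophenyl member by +2.9 kcal/mol; that takes the difference from -9.7 kcal/mol to -9.1 kcal/mol: a change of 0.6 kcal/mol. For this class the count runs over 154 pairs, which draw on 112 reactions: by size, reaction energies shift by 2.1 kcal/mol in the median and differences change by 0.2 kcal/mol; eight in ten differences change by no more than 0.5 kcal/mol; a lower member can be named in electronic energy in 132 pairs: in the zero-point-corrected energy the same member is lower in 128, the other in none, and the call is too close in 4; this pair is one of the pairs counted for the class. On a further pair from this class, the difference in the zero-point-corrected energy can be put equal to the one in electronic energy, a rule that is off by 0.5 kcal/mol or less eight times out of ten; the lower member stays the lower in 128 of 132 pairs that can be ranked; one reaction energy alone shifts by 2.1 kcal/mol in the median, at least double the 0.2 kcal/mol of a difference; whether the harmonic treatment is right in itself, these counts do not say. Carried over unchanged, this pair's difference would be off by 0.6 kcal/mol, outside the 0.5 kcal/mol allowed; and the 4-cyanophenyl member keeps the lower reaction energy from electronic energy to the zero-point-corrected energy.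

How often such an estimate holds was counted on some computed cases of the class; for further cases it may hold less often.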